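The bonds to make and break, with the labels as in `C1CC1n1c2c(c(c(c1)C(O)=O)=O)cc(F)c(N1CCN([C@@H](O)Cn3[c:4](nc(c3)[N+](=O)[O-])[Cl:2])CC1)c2OC.C1CCC[NH:6]1>>C1(n2cc(C(O)=O)c(=O)c3cc(F)c(c(c23)OC)N2CCN([C@@H](O)Cn3cc([N+](=O)[O-])n[c:4]3[NH+:6]3CCCC3)CC2)CC1.[Cl-:2]`: C4-N6 forms and C4-Cl2 breaks. The drawing shows an attack by a neutral amine on a heteroaryl carbon that bears chlorine. The substrate holds a ring of five atoms, two of them nitrogen, with a nitro group on one ring carbon. C4 is the ring carbon between those two nitrogens, and it bears Cl2. N6 is the ring nitrogen of the pyrrolidine and bears one hydrogen. In the product N6 keeps that hydrogen and carries a formal positive charge, and Cl2 stands alone as an anion. Two neutral reactants, then, and two ions on the other side. The rest of the substrate, with its fluorine, methoxy group, carboxylic acid and cyclopropyl ring, carries no reacting label.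

Questions for this one saddle point: how high is the barrier? In which kind of energy is that height quoted, and where does the count begin? Where does the product side lie?

For energies in these notes, gas-phase electronic energy is meant, counted from the separated molecules, if nothing else is said. The origin of both geometries and energies is the neural network potential OrbMol v2.

Kind of energy, beginning with the bare electronic value: this step has a barrier that comes to 17.3 kcal/mol above the separate molecules, in electronic energy. Free energy is the next rung for this step. Free energy (low modes after Grimme, 1 atm and 298 K) in place of electronic energy lifts the barrier from the isolated molecules by 15.8 kcal/mol. The low-mode treatment after Grimme gives each vibration an entropy between that of a harmonic oscillator and that of a free rotor, the softer the vibration the closer to the rotor, while zero-point energy and enthalpy stay harmonic. Written out, this step has a barrier that comes to 33.1 kcal/mol above the separate molecules, in free energy. The path was traced from a single starting conformer.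

Now the other choice, the zero of the count. Two molecules meet here, so two zeros are open: the molecules apart, or the two in contact as one bound pair. The electronic barrier is 8.2 kcal/mol higher from the two partners' complex than from the separate molecules. Spelled out, this step has a barrier that comes to 25.5 kcal/mol above the two partners' complex, in electronic energy. The same saddle point also carries a barrier that comes to 27.6 kcal/mol above the complex of both partners, in free energy.

Then the product side. This step has a reaction energy that comes to -21.0 kcal/mol from one end of the path to the other, with the products still together as an ion pair (counted from the reactants' complex, not from the separated molecules), in electronic energy. The potential imitates ωB97M-V/def2-TZVPD. To match DFT on like steps, the energy of the saddle point was lowered by three tenths of a kcal/mol.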